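On seeing `[CH:9]#[N+:7][CH2-:1].CCOC(=O)[C:5]#[CH:4]>>CCOC(=O)[C:5]1=[CH:4][CH2:1][N:7]=[CH:9]1`, the forecaster thought of a strongly nucleophilic dipole meeting an electron-poor alkyne.

As drawn, from left to right, this step is a 1,3-dipolar cycloaddition of a nitrile ylide to an alkyne.

Partner A is `[CH:9]#[N+:7][CH2-:1]`, which bears C1, N7 and C9, and partner B is `[CH:4]#[C:5]C(=O)OCC`, which bears C4 and C5.

The drawing can be read atom by atom. In partner A, N7 stands between C1 and C9 and carries the formal positive charge, while C1 carries the formal negative charge. C1 bears two hydrogens, C9 bears one, and a triple bond joins C9 to N7. In partner B, a triple bond joins C4 to C5. C4 is the terminal carbon and bears one hydrogen, and C5 bears the ethyl ester group. C9-C5 forms and C1-C4 forms in this step, tying both ends of partner A to the alkyne carbons. The product as drawn holds a five-membered ring. In that ring N7 is doubly bonded to C9, and C4 is doubly bonded to C5.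

Where would the two new bonds stand at the saddle point? The forecaster reasoned that the occupied orbital of the dipole would lie high and, probably mistakenly, that it would sit mostly on C1; in this nitrile ylide the larger coefficient is usually placed on the nitrile carbon, C9. It argued that the ester group should polarise the triple bond and that C4 would carry the larger coefficient of the empty orbital. The forecaster concluded that C1 should attack C4 well ahead of C9 closing onto C5. It expected C1-C4 to be fairly short at the transition state, and it expected C9-C5 to be still long.

How high should the barrier be, and what should the transition state look like? The forecaster judged the dipole to be highly reactive and the alkyne to be activated. It expected a favourable orbital match to give strong attraction early on the path, so the climb from the weakly bound complex should be easy. It pictured an early transition state with little geometric progress toward the ring.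

The distances come next. The optimised structure has C9-C5 measuring 2.53 Å at the transition state. The forecast of 2.90 Å for C9-C5 proved 0.37 Å too long. Across the other gap sits C1-C4 measuring 2.39 Å. The forecast of 2.25 Å for C1-C4 proved 0.14 Å too short, which counts as a hit. The closed ring has C9-C5 measuring 1.48 Å at the product end of the path and C1-C4 measuring 1.50 Å.

How far has the bonding come? By bond order is meant the Wiberg bond order in the IAO basis, by charge the IAO charge, at B3LYP-D3(BJ)/def2-SVP. The new bonds appear with C9-C5 with a bond order of 0.16 at the transition state and C1-C4 with a bond order of 0.23. The structure also shows C5-C4 with a bond order of 2.61 and N7-C1 with a bond order of 1.46. C9-C5 has covered 14% of the way to its product bond order, and C1-C4 has covered 22% of the way to its product bond order. The two forming bonds have made 18% of their change in bond order on average. The blind forecast that the transition state would be early holds: the transition state is early.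

How much charge has crossed between the partners? Partner A has given up 0.15 e of charge at the transition state, and partner B has taken up 0.15 e of charge at the transition state. Atom by atom, the calculation assigns -0.28 e on C1 at the reactant end of the path and -0.23 e on C1 at the transition state. The terminal alkyne carbon shows -0.17 e on C4 at the reactant end of the path and -0.21 e on C4 at the transition state. The opposite end of partner A has -0.21 e on C9 at the reactant end of the path and -0.10 e on C9 at the transition state. The carbon with the ester group has -0.05 e on C5 at the reactant end of the path and -0.08 e on C5 at the transition state.

Now the energies. Here the level is ωB97M-V/def2-TZVP//B3LYP-D3(BJ)/def2-SVP in the gas phase, energies are told in electronic energy and a barrier is measured from the complex of the two partners, save where something else is named.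

Which pairing of frontier orbitals lies closer? One pairing places the HOMO of partner A at -5.8 eV at B3LYP-D3(BJ)/def2-SVP opposite the LUMO of partner B at -1.4 eV at B3LYP-D3(BJ)/def2-SVP. The other places the HOMO of partner B at -7.8 eV at B3LYP-D3(BJ)/def2-SVP opposite the LUMO of partner A at -0.5 eV at B3LYP-D3(BJ)/def2-SVP. The gap from the HOMO of partner A to the LUMO of partner B at B3LYP-D3(BJ)/def2-SVP, 4.4 eV, is smaller than the gap from the HOMO of partner B to the LUMO of partner A at B3LYP-D3(BJ)/def2-SVP, 7.3 eV.

What does reaching the geometry of the saddle point cost each partner? The electronic distortion energy of partner B at B3LYP-D3(BJ)/def2-SVP in the gas phase, 4.9 kcal/mol, is smaller than that of partner A, 9.1 kcal/mol. Set against that cost is an electronic interaction energy of -12.3 kcal/mol between the two distorted partners at the transition state at B3LYP-D3(BJ)/def2-SVP in the gas phase.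

How many stages does the path hold? The path has a single stage. The step as a whole comes with a reaction energy of -98.4 kcal/mol in electronic energy between the minima at the two ends of the path at ωB97M-V/def2-TZVP//B3LYP-D3(BJ)/def2-SVP in the gas phase.

What remains is the height of the barrier. The barrier in electronic energy above the complex of the two partners in the gas phase, always with the saddle point and the minima on both sides as optimised at B3LYP-D3(BJ)/def2-SVP, comes to 6.2 kcal/mol at B3LYP-D3(BJ)/def2-SVP, 6.9 kcal/mol at M06-2X/6-311+G(d,p), 6.4 kcal/mol at M06-2X/6-31G(d), 4.2 kcal/mol at PBE0-D3(BJ)/def2-TZVP and 7.3 kcal/mol at ωB97M-V/def2-TZVP. The blind forecast of 6.5 kcal/mol for the barrier in electronic energy above the complex of the two partners at ωB97M-V/def2-TZVP//B3LYP-D3(BJ)/def2-SVP in the gas phase proved 0.8 kcal/mol too low, which counts as a hit.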